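`Cl[C:7]1=[CH:3][CH:9]=[CH:4]C1.CC/[CH:2]=[CH:8]/C=O>>CC[C@@H:2]1[C@@H:4]2C[C@@:7](Cl)([CH:3]=[CH:9]2)[C@H:8]1C=O`

`Cl[C:7]1=[CH:3][CH:9]=[CH:4]C1.O=C/[CH:8]=[CH:2]/C(F)(F)F>>O=C[C@@H:8]1[C@@:7]2(Cl)C[C@H:4]([CH:9]=[CH:3]2)[C@H:2]1C(F)(F)F`

Taken from left to right as drawn, each of the two reactions is a Diels-Alder reaction.

One change between the two structures, and it sits on C2: the ethyl member carries an ethyl group there, the trifluoromethyl member a trifluoromethyl group. Left-hand side, both members: a five-membered ring with chlorine on C7, double bonds C7-C3 and C9-C4, and an unlabelled methylene carbon linking C4 and C7; beside it an open-chain alkene with the double bond C8-C2 and a formyl group on C8. Right-hand side, both members: one molecule, a six-membered carbon ring C7, C3, C9, C4, C2, C8, bridged between C4 and C7 by that methylene carbon. Two bonds form, C7-C8 and C4-C2. No bond breaks outright. C7-C3, C9-C4 and C8-C2 each drop to a single bond, and C3-C9 rises to a double bond. The changed group is bonded to C2 on both sides, so it stands directly on an atom whose bonds change. On the left, C2 is one end of the alkene double bond; on the right, C2 is a ring carbon bonded to C4 and C8.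

Either member's reaction energy is a difference between the separate, relaxed molecules of the two sides: right-hand side less left-hand side; which member has the lower, that is the more negative, reaction energy is said only for differences above 1.0 kcal/mol; the same structures, those optimised at B3LYP-D3(BJ)/def2-SVP, are used at both levels; what is compared throughout is the electronic reaction energy in the gas phase.

The reaction energies at B3LYP-D3(BJ)/def2-SVP are -24.8 kcal/mol (the ethyl member) and -32.4 kcal/mol (the trifluoromethyl member); the difference comes to 7.6 kcal/mol, and the lower value belongs to the trifluoromethyl member.

At B3LYP-D3(BJ)/def2-TZVP the reaction energy of the ethyl member is -16.9 kcal/mol and that of the trifluoromethyl member -23.3 kcal/mol: the trifluoromethyl member is lower in reaction energy by 6.4 kcal/mol.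

The difference, the trifluoromethyl member's reaction energy less the ethyl member's, is what a formal exchange would cost or give: the trifluoromethyl member's reaction forwards together with the ethyl member's backwards.

On going from B3LYP-D3(BJ)/def2-SVP to B3LYP-D3(BJ)/def2-TZVP the reaction energy of the ethyl member shifts by +7.9 kcal/mol, the one of the trifluoromethyl member by +9.1 kcal/mol; that takes the difference from -7.6 kcal/mol to -6.4 kcal/mol: a change of 1.2 kcal/mol.

In this class, where 4,010 pairs of 4,237 reactions are counted, by size, reaction energies shift by 7.7 kcal/mol in the median and differences change by 0.4 kcal/mol; eight in ten differences change by no more than 0.9 kcal/mol; a lower member is named at B3LYP-D3(BJ)/def2-SVP in 2,567 pairs; at B3LYP-D3(BJ)/def2-TZVP that member stays lower in 2,280, gives way in 30, and the call is too close in 257; this pair was itself counted for the class.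

If a pair is a new one of this class, no correction is applied: the difference at B3LYP-D3(BJ)/def2-SVP is taken over at B3LYP-D3(BJ)/def2-TZVP, and eight times out of ten that misses by 0.9 kcal/mol or less; in 2,280 of the 2,567 ranked pairs the lower member stays the same; single reaction energies are shifted at least twice as much, 7.7 kcal/mol against 0.4 kcal/mol in the median; the counts compare one setting with the other and give no verdict on either level.

The rule, applied to this pair, misses by 1.2 kcal/mol, outside the 0.9 kcal/mol allowed; the trifluoromethyl member stays the lower member, at B3LYP-D3(BJ)/def2-SVP and at B3LYP-D3(BJ)/def2-TZVP.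

How often such an estimate holds was counted on some computed cases of the class; for further cases it may hold less often.

The reaction energies are better taken from ωB97M-V/def2-TZVP, which on the same geometries gives -28.0 kcal/mol for the ethyl member and -34.6 kcal/mol for the trifluoromethyl member.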